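Start at the reactant end of the path, with one molecule and a count of its atoms: `F[C:5]1=[C:7](c2ccccc2)[C@@H:3]2CC[C@H:2]1[C:1]2=[O:4]`. C1 carries O4 as a carbonyl group and is bonded to two ring carbons, C2 and C3. C2 is joined to C5, which bears the fluorine. C3 is joined to C7, which bears the phenyl ring. C5 and C7 are linked by a double bond. Two methylene groups complete the link from C3 to C2, so C1 spans a six-membered ring as a bridge of one atom.

Now the step as drawn: `F[C:5]1=[C:7](c2ccccc2)[C@@H:3]2CC[C@H:2]1[C:1]2=[O:4]>>[O+:4]#[C-:1].F[C:5]1=[CH:2]CC[CH:3]=[C:7]1c1ccccc1`. Two bonds break, C2-C1 and C3-C1, and C1 leaves with O4 as `[C-]#[O+]`. What remains is `F[C:5]1=[CH:2]CC[CH:3]=[C:7]1c1ccccc1`, with the six-membered ring intact and the fluorine and the phenyl ring still on C5 and C7. Within that ring, C2-C5 rises to a double bond, C7-C3 rises to a double bond, and C5-C7 drops to a single bond; outside it, C1-O4 rises to a triple bond. The step drawn here, read from left to right, is a cheletropic loss of carbon monoxide from a cyclic ketone to a diene.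

A sceptic asks for the terms of every number. Throughout, energies are given in electronic energy at B3LYP-D3(BJ)/def2-SVP in the gas phase and a barrier is counted from the minimum at the reactant end of the path, unless something else is named. In what follows, the bond orders are of Wiberg's kind, in the IAO basis and the charges are IAO charges. The path has a single stage.

The two bonds to watch are C2-C1 and C3-C1, the only links that hold C1 to the ring. What do they look like near the start of the stretch? At 2% of the stretch of the path in which the bonds change, the electronic energy at B3LYP-D3(BJ)/def2-SVP in the gas phase is 11.7 kcal/mol above the minimum at the reactant end of the path, with C2-C1 at 1.69 Å (bond order 0.81), C3-C1 at 1.55 Å (0.90).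

Where on the way does the transition state lie? The transition state lies at 52% of the stretch of the path in which the bonds change. And how far have the bond changes come there? Judged by how far the bond changes have come at the transition state, 57% on average (under 40% early, over 60% late), the transition state is central; the per cent of the stretch says where it lies on the way, which is another measure.

How high is that saddle point? The climb to it is a 35.6 kcal/mol barrier in electronic energy above the minimum at the reactant end of the path at B3LYP-D3(BJ)/def2-SVP in the gas phase. Checked once more, the same climb comes to a 38.1 kcal/mol barrier in electronic energy above the minimum at the reactant end of the path at ωB97M-V/def2-TZVP//B3LYP-D3(BJ)/def2-SVP in the gas phase.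

What remains of C2-C1 and C3-C1 further along, with C1 and O4 on their way out of the ring? At 73% of the stretch of the path in which the bonds change, the electronic energy at B3LYP-D3(BJ)/def2-SVP in the gas phase is 29.3 kcal/mol above the minimum at the reactant end of the path, with C2-C1 at 2.47 Å (bond order 0.13), C3-C1 at 2.24 Å (0.20).

From the point at 73% of that stretch the energy has 20.5 kcal/mol yet to fall to the minimum at the product end of the path. The step carries a reaction energy that comes to 8.8 kcal/mol in electronic energy between the minima at the two ends of the path at B3LYP-D3(BJ)/def2-SVP in the gas phase.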